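Two bonds have to break in `CO[C:10]1=[C:7](C)[C@@H:3]2[CH:5]=[CH:4][C@@:6]1(C)[O:9][C:1]2=O>>CO[c:10]1[c:6](C)[cH:4][cH:5][cH:3][c:7]1C.O=[C:1]=[O:9]`: C3-C1 and C6-O9. None is drawn as forming. The step drawn here, read from left to right, is a retro-Diels-Alder loss of carbon dioxide from the bicyclic adduct of a 2-pyrone and an alkyne.

Reading the reactant `CO[C:10]1=[C:7](C)[C@@H:3]2[CH:5]=[CH:4][C@@:6]1(C)[O:9][C:1]2=O`: C3 and C6 are the bridgeheads. C3 carries a hydrogen, C6 a methyl group, and three bridges run between them. One bridge is C5 and C4, joined by a double bond, each with its hydrogen. Another is C7 and C10, also joined by a double bond, with a methyl group on C7 and a methoxy group on C10. The third is the ester bridge: C1 holds the carbonyl oxygen and is tied to O9, and O9 goes on to C6.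

Cut C3-C1 and C6-O9 and the ester bridge comes away whole. C1 with both its oxygens is `O=[C:1]=[O:9]`. In that molecule O9-C1 rises to a double bond. The atoms C3, C5, C4, C6, C10 and C7 stay behind in one ring, and that ring with its substituents is `CO[c:10]1[c:6](C)[cH:4][cH:5][cH:3][c:7]1C`. It is a benzene ring in which the methoxy carbon C10 sits between the two methyl-bearing carbons C6 and C7, while C3, C4 and C5 each keep a hydrogen. C5-C4 and C7-C10 are the drawn double bonds of the reactant; C3-C5, C3-C7, C4-C6 and C6-C10 are its drawn single bonds on the same ring.

Bookkeeping: barriers are counted from the minimum at the reactant end of the path; unless something else is named they are given in electronic energy, in the gas phase, at B3LYP-D3(BJ)/def2-SVP. Also, the bond orders are of Wiberg's kind, in the IAO basis.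

Where does the transition state lie? The transition state lies at 34% of the stretch of the path in which the bonds change. The atoms to watch are C6, O9, C3 and C1: 34% into the stretch of the path in which the bonds change, the electronic energy at B3LYP-D3(BJ)/def2-SVP in the gas phase stands at 11.9 kcal/mol above the minimum at the reactant end of the path; C3-C1 is 1.70 Å long (bond order 0.71), C6-O9 is 1.95 Å long (0.42).

For the height of the climb, the calculation has a barrier in electronic energy above the minimum at the reactant end of the path at B3LYP-D3(BJ)/def2-SVP in the gas phase that comes to 11.9 kcal/mol. Next to it stands a barrier in electronic energy above the minimum at the reactant end of the path at ωB97M-V/def2-TZVP//B3LYP-D3(BJ)/def2-SVP in the gas phase that comes to 16.6 kcal/mol.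

How far have the bond changes come at this saddle point? Judged by how far the bond changes have come at the transition state, 37% on average (under 40% early, over 60% late), the transition state is early; the per cent of the stretch says where it lies on the way, which is another measure.

Do C3-C1 and C6-O9 change together or one after the other? Along the path C3-C1 lags behind C6-O9. Taking each bond by itself, C6-O9 reaches half of its change at 33% of the stretch of the path in which the bonds change, and C3-C1 reaches half of its change at 54% of that stretch. The path runs in one stage.

The same atoms once more, C3, C1, C6 and O9: 97% into the stretch of the path in which the bonds change, the electronic energy at B3LYP-D3(BJ)/def2-SVP in the gas phase stands at 22.7 kcal/mol below the minimum at the reactant end of the path; C3-C1 is 2.37 Å long (bond order 0.09), C6-O9 is 2.40 Å long (0.02). At 97% of that stretch the path is not yet at its end: the energy there lies 28.4 kcal/mol above the minimum at the product end of the path. The step has a reaction energy of -51.1 kcal/mol in electronic energy between the minima at the two ends of the path at B3LYP-D3(BJ)/def2-SVP in the gas phase.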